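As drawn: `c1(c(-c2cc(c(OC)c(c2)OC)OC)n(c(c1C)C)-c1ccc(OC)c(OC[CH:9]=[CH2:8])[c:6]1)C>>c1c(-n2c(c(c(C)c2C)C)-c2cc(OC)c(OC)c(c2)OC)[c:6]2c(c(c1)OC)OC[CH:9][CH2:8]2`. C6 is the radical carbon of the aryl ring, and its two ring neighbours carry the allyloxy group and the pyrrole nitrogen. The pyrrole also bears three methyl groups and a trimethoxyphenyl group. C8 is the terminal carbon of the allyl double bond and C9 is its inner carbon. C8-C6 forms and C8-C9 becomes single, and in the product C9 carries the radical inside the new ring.

The step is a closure of a six-membered ring by an aryl radical on an allyl group.

The forecaster reasoned that an aryl radical would add to a terminal alkene easily. It thought a strongly exothermic step would have an early transition state with a long forming bond. It reasoned that the short tether would make C8 harder to reach. The allyl chain should have to rotate out of its preferred arrangement, at some cost. The forecaster concluded that the barrier would stand above that of a simple intermolecular addition. It expected the forming bond to be slightly tighter than in an untethered addition, because of what the ring demands.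

Now the geometry. The calculation shows a C8-C6 length of 2.37 Å at the saddle, beside C8-C9 of length 1.34 Å at the saddle. The forecast of 2.32 Å for C8-C6 lay 0.05 Å too short. The reactant has C8-C9 at 1.32 Å at the path's start. The product has C8-C6 of length 1.51 Å at the product end, beside C8-C9 measuring 1.49 Å at the product end of the path.

Now the energy. Barriers start from the starting minimum, in gas-phase electronic energy. Both energies and geometries rest on OrbMol v2, which is a neural network potential. The calculation puts the climb at a 3.5 kcal/mol barrier. The blind forecast of 8.0 kcal/mol for the barrier turned out 4.5 kcal/mol too high. For the whole step, the figure is a reaction energy that comes to -40.5 kcal/mol from one end of the path to the other. One starting conformer underlies the barrier. The potential was built to copy ωB97M-V/def2-TZVPD.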